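What can be trusted before any energy is known? Only the drawing, so start there: `CC(C)(C)OC(=O)[C@H:7]([C:4]#[CH:6])[O:2][S:8]C>>CC(C)(C)OC(=O)[CH:7]=[C:4]=[CH:6][S@@:8](C)=[O:2]`. C7 carries the tert-butyl ester group, one hydrogen, O2 and the alkyne carbon C4. C6 is the terminal carbon of that alkyne and bears a hydrogen. S8 carries a methyl group and is bonded to O2.

The step drawn here, read from left to right, is a [2,3]-sigmatropic rearrangement of a propargylic sulfenate to an allenyl sulfoxide.

Which bonds have to change? C6-S8 forms and C7-O2 breaks. C4-C7 rises to a double bond, O2-S8 rises to a double bond, and C6-C4 drops to a double bond. The reacting atoms O2, S8, C6, C4 and C7 make a ring of five atoms at the transition state.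

What should such a step cost? The forecaster reasoned that the electron pairs move in a closed loop around this ring. It expected a lower barrier than in the corresponding allyl system, because it thought the alkyne the better acceptor. The forecaster argued that the ester group should help by conjugating with the developing double bond. The step was expected to release energy, since the weak sulfur-oxygen single bond should become the strong sulfoxide bond. The forecaster judged that conjugation of the allene with the ester should add to this and outweigh the cost of trading an alkyne for an allene.

A number means nothing until its terms are fixed: unless something else is named, an energy here is an electronic energy at ωB97M-V/def2-TZVP on geometries from B3LYP-D3(BJ)/def2-SVP in the gas phase, and a barrier is counted from the reactant at its lowest located minimum. The climb to the saddle point then comes out as a barrier of 22.4 kcal/mol in electronic energy above the reactant at its lowest located minimum at ωB97M-V/def2-TZVP//B3LYP-D3(BJ)/def2-SVP in the gas phase. The blind forecast of 19.0 kcal/mol for the barrier in electronic energy above the reactant at its lowest located minimum at ωB97M-V/def2-TZVP//B3LYP-D3(BJ)/def2-SVP in the gas phase was 3.4 kcal/mol too low.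

Does the starting point of the count matter? One molecule reacts here, so no partners need to be separated. The path itself begins at a minimum, and that minimum is a starting point of its own. The calculation finds a barrier of 22.4 kcal/mol in electronic energy above the minimum at the reactant end of the path at ωB97M-V/def2-TZVP//B3LYP-D3(BJ)/def2-SVP in the gas phase.

How far can the figure be trusted across levels of theory? The test needs the same structures and other levels.

On the geometries optimised at B3LYP-D3(BJ)/def2-SVP, the saddle point's and those of the minima on both sides, the barrier in electronic energy above the reactant at its lowest located minimum in the gas phase comes to 19.2 kcal/mol at B3LYP-D3(BJ)/def2-SVP, 13.6 kcal/mol at B3LYP-D3(BJ)/def2-TZVP, 21.4 kcal/mol at PBE0-D3(BJ)/def2-SVP, 21.3 kcal/mol at ωB97X-D/def2-TZVP and 22.4 kcal/mol at ωB97M-V/def2-TZVP.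

Each change can also be stated as a shift against the level of the geometries. To begin with, in electronic energy in the gas phase, the change from B3LYP-D3(BJ)/def2-SVP to B3LYP-D3(BJ)/def2-TZVP//B3LYP-D3(BJ)/def2-SVP lowers the barrier, counted from the reactant at its lowest located minimum, by 5.6 kcal/mol. Next, in electronic energy in the gas phase, the change from B3LYP-D3(BJ)/def2-SVP to PBE0-D3(BJ)/def2-SVP//B3LYP-D3(BJ)/def2-SVP raises the barrier, counted from the reactant at its lowest located minimum, by 2.2 kcal/mol. Finally, in electronic energy in the gas phase, the change from B3LYP-D3(BJ)/def2-SVP to ωB97X-D/def2-TZVP//B3LYP-D3(BJ)/def2-SVP raises the barrier, counted from the reactant at its lowest located minimum, by 2.1 kcal/mol.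

Where does the step lead? It ends with a reaction energy in electronic energy between the minima at the two ends of the path at ωB97M-V/def2-TZVP//B3LYP-D3(BJ)/def2-SVP in the gas phase that comes to -6.5 kcal/mol. The level that made the geometries has its own figure, a reaction energy in electronic energy between the minima at the two ends of the path at B3LYP-D3(BJ)/def2-SVP in the gas phase that comes to 0.9 kcal/mol. The remaining question concerns the relaxed molecules, and the answer is a reaction energy in electronic energy between the separate, relaxed molecules of the two sides at ωB97M-V/def2-TZVP//B3LYP-D3(BJ)/def2-SVP in the gas phase that comes to -6.5 kcal/mol. The blind forecast of -17.0 kcal/mol for the reaction energy in electronic energy between the separate, relaxed molecules of the two sides at ωB97M-V/def2-TZVP//B3LYP-D3(BJ)/def2-SVP in the gas phase was 10.5 kcal/mol too low.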